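In `Cl[c:8]1o[cH:7][cH:3][cH:1]1` the chlorine sits on C8, a ring carbon next to the ring oxygen; C7, on the other side of that oxygen, carries a hydrogen, and so do C3 and C1 between them. In `C1CC1[CH:4]=[O:9]` the carbonyl carbon C4 bears a cyclopropyl ring and one hydrogen, and it is doubly bonded to O9. The product `Cl[C@@:8]12O[C@@H:7]([CH:3]=[CH:1]1)[C@@H:4](C1CC1)[O:9]2` shows where the two molecules join. C7-C4 forms and C8-O9 forms, so the carbon end of the carbonyl group goes to the hydrogen-bearing carbon of the furan and the oxygen end goes to the chlorine-bearing one. Within the furan, C7-C3 drops to a single bond, C1-C8 drops to a single bond, and C3-C1 rises to a double bond. The carbonyl bond C4-O9 drops to a single bond. C8 ends up bonded to chlorine, to two oxygens and to C1, while the former furan oxygen bridges C8 and C7.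

At the saddle point the reacting atoms C7, C3, C1, C8, O9 and C4 form a ring of six atoms, and the approach is endo. The saddle point and the minima on both sides were optimised at B3LYP-D3(BJ)/def2-SVP; every other level enters as a single point on those geometries. How high is the barrier, and how far does the number differ from one level to another? A convention comes before any energy: what follows is electronic energy at B3LYP-D3(BJ)/def2-SVP in the gas phase wherever nothing else is named, with each barrier counted from the separated molecules.

The shifts come before the barriers, each counted from the geometry's own level. For the opening single point, in electronic energy in the gas phase, the change from B3LYP-D3(BJ)/def2-SVP to B3LYP/6-31G(d)//B3LYP-D3(BJ)/def2-SVP raises the barrier, counted from the separated molecules, by 5.7 kcal/mol. For the second, in electronic energy in the gas phase, the change from B3LYP-D3(BJ)/def2-SVP to M06-2X/6-31G(d)//B3LYP-D3(BJ)/def2-SVP moves the barrier, counted from the separated molecules, by 0.1 kcal/mol, which counts as about the same. For the next level, in electronic energy in the gas phase, the change from B3LYP-D3(BJ)/def2-SVP to PBE0-D3(BJ)/def2-TZVP//B3LYP-D3(BJ)/def2-SVP lowers the barrier, counted from the separated molecules, by 2.0 kcal/mol. Two further levels remain, alike in all but basis set. For one of them, in electronic energy in the gas phase, the change from B3LYP-D3(BJ)/def2-SVP to ωB97X-D/6-311+G(d,p)//B3LYP-D3(BJ)/def2-SVP raises the barrier, counted from the separated molecules, by 2.0 kcal/mol. For the other, in electronic energy in the gas phase, the change from B3LYP-D3(BJ)/def2-SVP to ωB97X-D/def2-SVP//B3LYP-D3(BJ)/def2-SVP raises the barrier, counted from the separated molecules, by 1.1 kcal/mol.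

What, then, are the barriers themselves for this one saddle point? According to the calculation, on the geometries optimised at B3LYP-D3(BJ)/def2-SVP, the saddle point's and those of the minima on both sides, the barrier in electronic energy above the separated molecules in the gas phase comes to 26.1 kcal/mol at B3LYP-D3(BJ)/def2-SVP, 31.9 kcal/mol at B3LYP/6-31G(d), 26.0 kcal/mol at M06-2X/6-31G(d), 24.1 kcal/mol at PBE0-D3(BJ)/def2-TZVP, 28.2 kcal/mol at ωB97X-D/6-311+G(d,p) and 27.3 kcal/mol at ωB97X-D/def2-SVP.

What does the addition return once both new bonds are closed? The geometry's own level yields a reaction energy of 7.5 kcal/mol in electronic energy between the separate, relaxed molecules of the two sides at B3LYP-D3(BJ)/def2-SVP in the gas phase. Next stands a reaction energy of 13.1 kcal/mol in electronic energy between the separate, relaxed molecules of the two sides at B3LYP/6-31G(d)//B3LYP-D3(BJ)/def2-SVP in the gas phase. The third level has a reaction energy of 0.0 kcal/mol in electronic energy between the separate, relaxed molecules of the two sides at M06-2X/6-31G(d)//B3LYP-D3(BJ)/def2-SVP in the gas phase. The fourth single point comes with a reaction energy of 2.9 kcal/mol in electronic energy between the separate, relaxed molecules of the two sides at PBE0-D3(BJ)/def2-TZVP//B3LYP-D3(BJ)/def2-SVP in the gas phase. The fifth has a reaction energy of 5.1 kcal/mol in electronic energy between the separate, relaxed molecules of the two sides at ωB97X-D/6-311+G(d,p)//B3LYP-D3(BJ)/def2-SVP in the gas phase. The series closes with a reaction energy of 2.8 kcal/mol in electronic energy between the separate, relaxed molecules of the two sides at ωB97X-D/def2-SVP//B3LYP-D3(BJ)/def2-SVP in the gas phase.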